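`CC(=O)[C:3]1=[CH:7][C@H:8](C)[S:9](=O)(=O)[CH2:4]1>>CC(=O)[C:3](/[CH:7]=[CH:8]/C)=[CH2:4].O=[S:9]=O`

`C[C@@H:8]1[CH:7]=[C:3](F)[CH2:4][S:9]1(=O)=O>>C/[CH:8]=[CH:7]/[C:3](F)=[CH2:4].O=[S:9]=O`

One class holds both reactions shown: taken from left to right as drawn, either one is a cheletropic loss of sulfur dioxide from a 3-sulfolene to a diene.

The single change between the two reactions is the group on C3: the acetyl member has an acetyl group bonded through its carbonyl carbon, the fluoro member a fluorine atom. Each left-hand side is one molecule, a five-membered ring running C3, C7, C8, S9, C4 and back to C3, with C3 doubly bonded to C7, a methyl group on C8 and two oxygen atoms on S9. Each right-hand side is two molecules: sulfur dioxide, which contains S9, and an open chain of C4, C3, C7 and C8 that ends in the methyl group. In both members the bonds C8-S9 and C4-S9 break, and the ring is gone. C8-C7 rises to a double bond, C3-C4 rises to a double bond, and C7-C3 drops to a single bond. The changed group stands on C3 on both sides, so it sits on an atom whose bonds change. On the left-hand side C3 is a ring atom, one bond from C4 and two bonds from C8 and from S9. On the right-hand side C3 is an inner carbon of the diene, joined to the methylene end C4 and to C7.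

The same structures, those optimised at B3LYP-D3(BJ)/def2-SVP, are used at both levels; for both members the reaction energy is taken between the separate, relaxed molecules of the two sides, right-hand side less left-hand side; reaction energies are ranked with their signs, the more negative being the lower, and not ranked at 1.0 kcal/mol or less apart; gas phase and electronic energy are common to the four reaction energies. At B3LYP-D3(BJ)/def2-SVP the acetyl member shows a reaction energy of 10.8 kcal/mol, the fluoro member one of 3.5 kcal/mol; the two differ by 7.3 kcal/mol, with the fluoro member the lower. At ωB97M-V/def2-TZVP, 20.2 kcal/mol is computed as the reaction energy of the acetyl member, 13.1 kcal/mol as that of the fluoro member; the difference comes to 7.1 kcal/mol, and the lower value belongs to the fluoro member. The fluoro member's reaction energy less the acetyl member's equals the energy of an exchange on paper, in which the fluoro member's reaction runs forwards and the acetyl member's backwards. From B3LYP-D3(BJ)/def2-SVP to ωB97M-V/def2-TZVP, +9.4 kcal/mol is the shift of the acetyl member's reaction energy and +9.6 kcal/mol that of the fluoro member's; that takes the difference from -7.3 kcal/mol to -7.1 kcal/mol: a change of 0.2 kcal/mol. From 293 reactions of this class 397 pairs were formed and counted: the median shift of a reaction energy is 9.1 kcal/mol in size, the median change of a difference 0.7 kcal/mol; eight in ten differences change by 1.5 kcal/mol or less; for the 300 pairs that can be ranked at B3LYP-D3(BJ)/def2-SVP, the ranking at ωB97M-V/def2-TZVP is the same in 269, reversed in none and too close to call in 31; this pair is part of that count. If the pair is a new one of this class, the difference at ωB97M-V/def2-TZVP can be put equal to the one at B3LYP-D3(BJ)/def2-SVP, a rule that is off by 1.5 kcal/mol or less eight times out of ten; the lower member stays the lower in 269 of 300 pairs that can be ranked; the 0.7 kcal/mol of a difference compares with 9.1 kcal/mol for a reaction energy on its own: at least double; whether either level is right in itself, these counts do not say. For this pair the rule is off by 0.2 kcal/mol, a miss within the 1.5 kcal/mol that covers eight pairs in ten; the ranking is the same both times: the fluoro member lies lower at B3LYP-D3(BJ)/def2-SVP and at ωB97M-V/def2-TZVP.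

How often such an estimate holds was counted on some computed cases of the class; for further cases it may hold less often.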